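Two bonds have to be made in `O=[C:3]=[C:6](Cl)Cl.C[C:5]#[C:4]Cc1ccccc1>>C[C:5]1=[C:4](Cc2ccccc2)[C:6](Cl)(Cl)[C:3]1=O`, C6-C4 and C3-C5, and none has to be broken outright. C6-C3, the carbon-carbon double bond of the ketene, drops to a single bond. C5-C4 is drawn as a triple bond on the left and as a double bond on the right. In the product, C3, C5, C4 and C6 make up a four-membered ring: C3 carries the oxygen, C6 the two chlorines, C5 the methyl group and C4 the benzyl group. The step drawn here, read from left to right, is a [2+2] cycloaddition of a ketene with an alkyne to a cyclobutenone.

How high is the barrier on the way to that ring, how much energy does the step release, and how far do these two numbers differ from level to level? The saddle point and the minima on both sides were optimised at one level. The level is B3LYP-D3(BJ)/def2-SVP in the gas phase, the energies are given in electronic energy and a barrier is counted from the separated molecules, unless something else is named. The optimised saddle point carries a 4.1 kcal/mol barrier at B3LYP-D3(BJ)/def2-SVP in the gas phase, in electronic energy, above the separated molecules. The whole step has a reaction energy of -62.9 kcal/mol at B3LYP-D3(BJ)/def2-SVP in the gas phase, in electronic energy, between the separate, relaxed molecules of the two sides.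

Every other level is a single point on those structures. One functional in two basis sets comes next. The first of the pair yields an 8.1 kcal/mol barrier at M06-2X/6-31G(d)//B3LYP-D3(BJ)/def2-SVP in the gas phase, in electronic energy, above the separated molecules. In electronic energy in the gas phase, the change from B3LYP-D3(BJ)/def2-SVP to M06-2X/6-31G(d)//B3LYP-D3(BJ)/def2-SVP raises the barrier, counted from the separated molecules, by 4.0 kcal/mol. Beside that barrier stands a reaction energy of -64.2 kcal/mol at M06-2X/6-31G(d)//B3LYP-D3(BJ)/def2-SVP in the gas phase, in electronic energy, between the separate, relaxed molecules of the two sides. The second basis set yields an 11.4 kcal/mol barrier at M06-2X/def2-TZVP//B3LYP-D3(BJ)/def2-SVP in the gas phase, in electronic energy, above the separated molecules. In electronic energy in the gas phase, the change from B3LYP-D3(BJ)/def2-SVP to M06-2X/def2-TZVP//B3LYP-D3(BJ)/def2-SVP raises the barrier, counted from the separated molecules, by 7.3 kcal/mol. For the whole step there is a reaction energy of -56.2 kcal/mol at M06-2X/def2-TZVP//B3LYP-D3(BJ)/def2-SVP in the gas phase, in electronic energy, between the separate, relaxed molecules of the two sides.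

The same basis set then serves two further functionals. The first of these carries an 11.4 kcal/mol barrier at ωB97X-D/def2-TZVP//B3LYP-D3(BJ)/def2-SVP in the gas phase, in electronic energy, above the separated molecules. In electronic energy in the gas phase, the change from B3LYP-D3(BJ)/def2-SVP to ωB97X-D/def2-TZVP//B3LYP-D3(BJ)/def2-SVP raises the barrier, counted from the separated molecules, by 7.3 kcal/mol. Across the step it has a reaction energy of -60.7 kcal/mol at ωB97X-D/def2-TZVP//B3LYP-D3(BJ)/def2-SVP in the gas phase, in electronic energy, between the separate, relaxed molecules of the two sides. The second of these carries a 10.6 kcal/mol barrier at ωB97M-V/def2-TZVP//B3LYP-D3(BJ)/def2-SVP in the gas phase, in electronic energy, above the separated molecules. In electronic energy in the gas phase, the change from B3LYP-D3(BJ)/def2-SVP to ωB97M-V/def2-TZVP//B3LYP-D3(BJ)/def2-SVP raises the barrier, counted from the separated molecules, by 6.5 kcal/mol. Its step comes out with a reaction energy of -60.7 kcal/mol at ωB97M-V/def2-TZVP//B3LYP-D3(BJ)/def2-SVP in the gas phase, in electronic energy, between the separate, relaxed molecules of the two sides.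

The last level returns to the basis set of the optimisation, with another functional. The whole step there has a reaction energy of -71.8 kcal/mol at PBE0-D3(BJ)/def2-SVP//B3LYP-D3(BJ)/def2-SVP in the gas phase, in electronic energy, between the separate, relaxed molecules of the two sides. In electronic energy in the gas phase, the change from B3LYP-D3(BJ)/def2-SVP to PBE0-D3(BJ)/def2-SVP//B3LYP-D3(BJ)/def2-SVP lowers the barrier, counted from the separated molecules, by 2.7 kcal/mol. What does the height of the saddle point come to when it is counted from each of two starting points, the separated molecules and the complex of the two partners? The saddle point carries a 1.4 kcal/mol barrier at PBE0-D3(BJ)/def2-SVP//B3LYP-D3(BJ)/def2-SVP in the gas phase, in electronic energy, above the separated molecules and a 10.7 kcal/mol barrier at PBE0-D3(BJ)/def2-SVP//B3LYP-D3(BJ)/def2-SVP in the gas phase, in electronic energy, above the complex of the two partners. Keep basis-set superposition in mind: with a double-zeta basis, partners that sit close use each other's basis functions, so the complex and the saddle point both come out a few kcal/mol too low relative to the separated molecules.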